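The forecaster could see the two drawn structures, the list of bonds that change, and the level and medium of the calculation; it could see no energy, no length and no bond order. The reactant `[H]/N=[C:3]1\[CH-:7][C@H:9](C#N)[N+:6]1(C)C` is a ring of four atoms, N6, C3, C7 and C9. N6 carries two methyl groups and a formal positive charge, C7 carries a formal negative charge, C9 bears the cyano group, and C3 is doubly bonded to the outer nitrogen. In the product `[H]/N=[C:3](\[CH:7]=[CH:9]\C#N)[N:6](C)C` the ring is open and no formal charge is left. As drawn, N6-C9 breaks. In the same step C7-C9 rises to a double bond, while N6 stays attached to C3 as a neutral dimethylamino nitrogen.

The forecaster reasoned that opening the small ring and cancelling the two opposed charges should make the step easy and very exothermic. It reasoned that the cyano group would support the electron density developing at C9 as the nitrogen departs, and that a nitrogen leaving from a positively charged centre should leave readily. The forecaster thought that the pair on C7 was already placed to move toward C9, so that the atoms would need to rearrange only slightly. A low barrier was therefore expected. The forecaster argued that so exothermic a ring opening should pass through an early transition state, with the breaking bond expected to be only partly stretched from its ring value.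

The geometry comes before the energies. The calculation places N6-C9 at 1.54 Å at the reactant end of the path, and the saddle point shows N6-C9 at 1.88 Å at the transition state. The motion across the saddle point is marked by a single imaginary frequency of 468i cm-1, and the path runs in one stage. For the electronic side of the change, the charges are IAO charges and the bond orders are of Wiberg's kind, in the IAO basis, at B3LYP-D3(BJ)/def2-SVP. The calculation gives a bond order of 0.56 for N6-C9 at the transition state and a bond order of 1.24 for C7-C9. The other two ring bonds show a bond order of 1.30 for C3-C7 and a bond order of 0.86 for N6-C3. As a share of the whole change, N6-C9 has covered 38% of the way to its product bond order. The charges on the two atoms that part are the next thing to look at. For the nitrogen the calculation gives 0.03 e on N6 at the reactant end of the path and -0.04 e on N6 at the transition state. For the carbon it gives -0.01 e on C9 at the reactant end of the path and -0.03 e on C9 at the transition state.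

The question of height needs a convention: energies are given in electronic energy at M06-2X/def2-TZVP//B3LYP-D3(BJ)/def2-SVP in the gas phase, unless something else is named, and a barrier is counted from the minimum at the reactant end of the path. The calculation gives a barrier of 16.8 kcal/mol in electronic energy above the minimum at the reactant end of the path at M06-2X/def2-TZVP//B3LYP-D3(BJ)/def2-SVP in the gas phase. The choice of functional is a separate matter, and on this one geometry the barrier in electronic energy above the minimum at the reactant end of the path in the gas phase comes to 11.2 kcal/mol at B3LYP-D3(BJ)/def2-SVP, 15.9 kcal/mol at ωB97M-V/def2-TZVP and 16.8 kcal/mol at M06-2X/def2-TZVP. For the whole step the calculation gives a reaction energy of -40.8 kcal/mol in electronic energy between the minima at the two ends of the path at M06-2X/def2-TZVP//B3LYP-D3(BJ)/def2-SVP in the gas phase.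

The verdicts go item by item. On the height of the barrier: the blind forecast of 8.0 kcal/mol for the barrier in electronic energy above the minimum at the reactant end of the path at M06-2X/def2-TZVP//B3LYP-D3(BJ)/def2-SVP in the gas phase came out 8.8 kcal/mol too low. On the length of the breaking bond: the blind forecast of 1.95 Å for N6-C9 at the transition state came out 0.07 Å too long, which counts as a hit. On the position of the saddle point along the path: the blind forecast that the transition state would be early holds: this is an early transition state.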